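`O=[N+]([O-])c1cccc([C:5]#[N+:1][CH-:6][C:4](C(F)(F)F)=[CH2:9])c1`

Notes to self: one saddle point, several barriers.

C5 carries a nitrophenyl ring, with the nitro group meta to C5, and is drawn triple-bonded to N1, which bears the formal positive charge. N1 is joined to C6, a carbon with one hydrogen and the formal negative charge. Next along the chain is C4, which holds the trifluoromethyl group and is double-bonded to C9, a methylene end.

The step as drawn: `O=[N+]([O-])c1cccc([C:5]#[N+:1][CH-:6][C:4](C(F)(F)F)=[CH2:9])c1>>O=[N+]([O-])c1cccc([C:5]2=[N:1][CH:6]=[C:4](C(F)(F)F)[CH2:9]2)c1`

As drawn, from left to right, this step is a 1,5-electrocyclisation of a C-vinyl nitrile ylide.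

The new bond is C5-C9. The product holds a five-membered ring. In the drawing, C4-C9 drops to a single bond and C6-C4 rises to a double bond, while C5-N1 is drawn triple on the left and double on the right.

How high is the saddle point on the way to that ring? And what happens to the number when the kind of energy changes? There is one saddle point here, so every barrier below belongs to the same structure.

For the energies in these notes, unless something else is named, barriers are counted from the reactant at its lowest located minimum and given in electronic energy, in the gas phase, at ωB97M-V/def2-TZVP//B3LYP-D3(BJ)/def2-SVP. The calculation puts this step at a barrier that comes to 9.4 kcal/mol in electronic energy above the reactant at its lowest located minimum at ωB97M-V/def2-TZVP//B3LYP-D3(BJ)/def2-SVP in the gas phase.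

Now the terms, one at a time. Counting zero-point energy, the step has a barrier that comes to 9.0 kcal/mol in electronic energy with zero-point energy above the reactant at its lowest located minimum at ωB97M-V/def2-TZVP//B3LYP-D3(BJ)/def2-SVP in the gas phase. Moving on to enthalpy, the step has a barrier that comes to 8.5 kcal/mol in enthalpy above the reactant at its lowest located minimum at ωB97M-V/def2-TZVP//B3LYP-D3(BJ)/def2-SVP in the gas phase. Going from electronic energy to enthalpy at B3LYP-D3(BJ)/def2-SVP in the gas phase moves the barrier, counted from the reactant at its lowest located minimum, by 0.9 kcal/mol: the two values count as about the same.

Free energy comes next, and the step has a barrier that comes to 9.6 kcal/mol in free energy (harmonic, 1 atm) above the reactant at its lowest located minimum at ωB97M-V/def2-TZVP//B3LYP-D3(BJ)/def2-SVP in the gas phase. With the low modes treated after Grimme, the step has a barrier that comes to 9.4 kcal/mol in free energy (low modes after Grimme, 1 atm) above the reactant at its lowest located minimum at ωB97M-V/def2-TZVP//B3LYP-D3(BJ)/def2-SVP in the gas phase. Going from electronic energy to free energy (low modes after Grimme, 1 atm) at B3LYP-D3(BJ)/def2-SVP in the gas phase moves the barrier, counted from the reactant at its lowest located minimum, by 0.0 kcal/mol: the two values count as about the same.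

One choice remains. For a dissolved species, the standard state of a free energy is the reference concentration at which its free energy is quoted. On that footing, the harmonic treatment gives a barrier that comes to 9.6 kcal/mol in free energy (harmonic, 1 M) above the reactant at its lowest located minimum at ωB97M-V/def2-TZVP//B3LYP-D3(BJ)/def2-SVP in the gas phase. The Grimme treatment gives a barrier that comes to 9.4 kcal/mol in free energy (low modes after Grimme, 1 M) above the reactant at its lowest located minimum at ωB97M-V/def2-TZVP//B3LYP-D3(BJ)/def2-SVP in the gas phase.

That leaves where the step leads, the ring itself.

The step has a reaction energy that comes to -53.1 kcal/mol in electronic energy between the minima at the two ends of the path at ωB97M-V/def2-TZVP//B3LYP-D3(BJ)/def2-SVP in the gas phase.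

It also has a reaction energy that comes to -45.4 kcal/mol in electronic energy between the minima at the two ends of the path at B3LYP-D3(BJ)/def2-SVP in the gas phase.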